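`FC(F)(F)[C:9]([CH:3]=[CH2:5])=[CH2:4].N#C/[CH:6]=[CH:7]/Cl`

Six atoms make up the ring in which the bonds change: C4, C9, C3 and C5 of the diene, and C6 and C7 of the alkene, on a path that is endo. The whole change is drawn as `FC(F)(F)[C:9]([CH:3]=[CH2:5])=[CH2:4].N#C/[CH:6]=[CH:7]/Cl>>N#C[C@H:6]1[CH2:4][C:9](C(F)(F)F)=[CH:3][CH2:5][C@@H:7]1Cl`. The diene, `FC(F)(F)[C:9]([CH:3]=[CH2:5])=[CH2:4]`, is an open chain of four carbons, linked in the sequence C4, C9, C3, C5, with a methylene end at C4 and another at C5. Its one substituent, a trifluoromethyl group, stands on the inner carbon C9, and the other inner carbon, C3, carries a hydrogen. The alkene, `N#C/[CH:6]=[CH:7]/Cl`, has two doubly bonded carbons, each with one hydrogen and one further group. C6 bears the cyano group, C7 bears a chlorine atom, and these two groups lie on opposite sides of the double bond. The diene's end C4 meets C6, and its end C5 meets C7. Two bonds form in the same step: C5-C7 forms, and C4-C6 forms. Within the diene, C3-C9 rises to a double bond, C5-C3 drops to a single bond, and C9-C4 drops to a single bond. In the alkene, C7-C6 drops to a single bond. No atom leaves: the product holds every atom of the two reactants. That product, `N#C[C@H:6]1[CH2:4][C:9](C(F)(F)F)=[CH:3][CH2:5][C@@H:7]1Cl`, is a cyclohexene, a ring of six carbons with one double bond, which joins C9 and C3. The trifluoromethyl group thus ends up on a doubly bonded ring carbon. C4 and C5 are now ring methylene groups: C4 links C9 to C6, and C5 links C3 to C7. The cyano group remains on C6 and the chlorine atom on C7; these are neighbouring ring carbons, each with one hydrogen, and both are drawn as stereocentres. 49 reactions that we have computed ourselves make up a card of this reaction's class: each, as drawn, a Diels-Alder reaction, each with a path that joins its two ends; all of them are computed here along the path that puts the dienophile's carbonyl, cyano or nitro group endo (under the diene, towards its two inner carbons) and places the carbon that bears it 1,3 to the diene's substituted carbon on the new ring, and pair a 2-substituted open-chain diene with an (E)-1,2-disubstituted alkene. The level is ωB97M-V/def2-TZVP//B3LYP-D3(BJ)/def2-SVP in the gas phase, the energies are electronic, and a barrier counts from the separated molecules. The card's barriers have a median of 19.3 kcal/mol; eight of ten lie between 15.5 kcal/mol and 25.4 kcal/mol. Tried on its own members, each left out in turn, the median of the others misses the calculated barrier by 3.1 kcal/mol on the mean; 37% of these estimates lie within two kcal/mol. Made without this reaction, the estimate is 19.3 kcal/mol. The barrier from the calculation itself is 20.3 kcal/mol. Among the card's barriers this one lies inside the span that holds eight of ten. At 1.0 kcal/mol too low, the estimate's miss is smaller than the card's mean error of 3.1 kcal/mol. At the saddle point, for C5-C7 eight of ten of the card's reactions have 2.07 Å to 2.22 Å, the card estimates 2.15 Å, and the calculation gives 2.24 Å; for C4-C6 eight of ten of the card's reactions have 2.24 Å to 2.47 Å, the card estimates 2.33 Å, and the calculation gives 2.28 Å. The saddle point is early, judged by how far the bond changes have come.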